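Start with the bonds to make and break, labels as in `O=[C:9]=[CH:7]Br.CC(C(C)C)=[C:4]=[O:1]>>C/C(C(C)C)=[C:4]1\[C@H:7](Br)[C:9](=O)[O:1]1`. As drawn, from left to right, this step is a [2+2] cycloaddition of two ketenes to a 4-alkylidene beta-lactone (the diketene type). Two bonds form: C7-C4 and C9-O1. No bond breaks outright as drawn. Each ketene gives up a double bond instead: C7-C9 drops to a single bond, and C4-O1 drops to a single bond.

One partner, `O=[C:9]=[CH:7]Br`, is bromoketene. Its chain runs from an unlabelled oxygen through C9 to C7, with a double bond on each side of C9. C7 carries a hydrogen and a bromine, and C9 has no substituent at all. The other partner, `CC(C(C)C)=[C:4]=[O:1]`, is built the same way around C4: O1 is double-bonded to C4, and C4 is double-bonded to an unlabelled carbon. That unlabelled carbon carries a methyl group and an isopropyl group, and C4 has no substituent of its own.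

The carbon-carbon double bond of the bromoketene adds across the carbon-oxygen double bond of the other ketene, with C7 going to C4 and C9 going to O1.

The product, `C/C(C(C)C)=[C:4]1\[C@H:7](Br)[C:9](=O)[O:1]1`, has one new four-membered ring of O1, C4, C7 and C9. C4 now bears an exocyclic double bond to the carbon with the methyl and isopropyl groups. C7 is a saturated ring carbon with its hydrogen and bromine, drawn as a defined stereocentre. C9 is a ring carbonyl carbon bound to O1.

Geometries from B3LYP-D3(BJ)/def2-SVP; on them electronic energies in the gas phase, barriers from the separated molecules. Between M06-2X/def2-TZVP and ωB97M-V/def2-TZVP this step's barrier moves by -2.0 kcal/mol: from 22.8 kcal/mol to 20.8 kcal/mol. Eight of ten of the 266 steps of its class computed alike show a move between -1.8 kcal/mol and -0.3 kcal/mol, with a median of -0.9 kcal/mol: this step lies under the lower end of that span. For a next step of this class computed alike: add the class's median to the barrier at M06-2X/def2-TZVP and allow for 0.9 kcal/mol: so near the sum came to the barrier at ωB97M-V/def2-TZVP in eight of ten or more of these steps. Tried on this step: 21.9 kcal/mol expected, 20.8 kcal/mol found at ωB97M-V/def2-TZVP: off by 1.1 kcal/mol, outside the allowance.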